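`C/[CH:3]=[CH:1]/[CH:2]=[CH:6]/Cl.N#Cc1cccc([CH:4]=[O:9])c1`

I start with the ring of six atoms in which the bonds change: C3, C1, C2, C6, C4 and O9. Those labels sit on this step: `C/[CH:3]=[CH:1]/[CH:2]=[CH:6]/Cl.N#Cc1cccc([CH:4]=[O:9])c1>>C[C@@H:3]1[CH:1]=[CH:2][C@H:6](Cl)[C@H:4](c2cccc(C#N)c2)[O:9]1`. As drawn, from left to right, this step is a hetero-Diels-Alder reaction of a diene with a heterodienophile.

I read the structures now. The four carbons C3, C1, C2 and C6 form the diene. C3 carries the methyl group. C6 carries the chlorine. The other molecule brings C4 and O9, the carbon and the oxygen of its aldehyde group. That group stands on a benzene ring, and the same ring bears the cyano group.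

Now the bonds. C6-C4 forms. C3-O9 forms. Those are the two new bonds, and they close the ring. C2-C1 rises to a double bond. C6-C2 drops to a single bond. C1-C3 drops to a single bond. C4-O9 drops to a single bond. In the product as drawn, the ring holds five carbons and one oxygen. C3, C6 and C4 are its stereocentres. The saddle point between the two ends is endo.

So I have one saddle point, and several correct numbers can be quoted as its barrier. How high is it in one stated setting? What becomes of that number on the same structures at other levels? Where does the step end?

I pin down one thing before any energy: the setting, unless another is named: electronic energy, ωB97M-V/def2-TZVP//B3LYP-D3(BJ)/def2-SVP, the gas phase, with a barrier measured from the separated molecules. For this saddle point, the calculation gives a 20.1 kcal/mol barrier at ωB97M-V/def2-TZVP//B3LYP-D3(BJ)/def2-SVP in the gas phase, in electronic energy, above the separated molecules.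

Now I turn to the level of theory. Keeping the structures of the saddle point and of the minima on both sides as B3LYP-D3(BJ)/def2-SVP gave them, the barrier in electronic energy above the separated molecules in the gas phase is 14.7 kcal/mol at B3LYP-D3(BJ)/def2-SVP, 20.5 kcal/mol at M06-2X/def2-TZVP, 12.7 kcal/mol at PBE0-D3(BJ)/def2-SVP, 22.8 kcal/mol at ωB97X-D/def2-TZVP and 20.1 kcal/mol at ωB97M-V/def2-TZVP. That is one saddle point with five barriers. I want each shift on its own, and I take them in turn. With B3LYP-D3(BJ)/def2-SVP as the reference, M06-2X/def2-TZVP//B3LYP-D3(BJ)/def2-SVP gives a barrier, counted from the separated molecules, that is 5.8 kcal/mol higher, in electronic energy in the gas phase. Next, with B3LYP-D3(BJ)/def2-SVP as the reference, PBE0-D3(BJ)/def2-SVP//B3LYP-D3(BJ)/def2-SVP gives a barrier, counted from the separated molecules, that is 2.0 kcal/mol lower, in electronic energy in the gas phase. Then, with B3LYP-D3(BJ)/def2-SVP as the reference, ωB97X-D/def2-TZVP//B3LYP-D3(BJ)/def2-SVP gives a barrier, counted from the separated molecules, that is 8.1 kcal/mol higher, in electronic energy in the gas phase.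

That leaves the end of the path. The step shows a -10.6 kcal/mol reaction energy at B3LYP-D3(BJ)/def2-SVP in the gas phase, in electronic energy, between the minima at the two ends of the path. It also shows a -15.1 kcal/mol reaction energy at ωB97M-V/def2-TZVP//B3LYP-D3(BJ)/def2-SVP in the gas phase, in electronic energy, between the minima at the two ends of the path.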